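`COc1ccc(/[CH:1]=[CH:6]/[O:8][CH2:4][C:2]#[CH:3])cc1>>COc1ccc([C@H:1]([CH:3]=[C:2]=[CH2:4])[CH:6]=[O:8])cc1`

`C[Si](C)(C)O/[CH:1]=[CH:6]/[O:8][CH2:4][C:2]#[CH:3]>>C[Si](C)(C)O[C@H:1]([CH:3]=[C:2]=[CH2:4])[CH:6]=[O:8]`

The two reactions shown share their class: either one, taken from left to right as drawn, is a propargyl Claisen-type [3,3]-sigmatropic rearrangement to an allene.

The single change between the two structures is the group on C1: a 4-methoxyphenyl ring, bound through a ring carbon, in the 4-methoxyphenyl member, and a trimethylsiloxy group, bound through its oxygen, in the trimethylsiloxy member. On the left-hand side each member is an open-chain ether: O8 links C6, the partner of C1 in the alkene, to C4, the methylene carbon attached to the terminal alkyne unit of C2 and C3. On the right-hand side each member is an aldehyde that also carries an allene: C6 is the aldehyde carbon, O8 is its oxygen, and C3, C2 and C4 form the allene, with C4 as its terminal methylene. The right-hand side has the new bond C1-C3, and O8-C4 is lost. C1-C6 drops to a single bond, C6-O8 rises to a double bond, and C4-C2 rises to a double bond. C2-C3 is triple on the left-hand side and double on the right-hand side. The changed group sits on C1 on both sides, directly on an atom whose bonds change: an alkene carbon on the left-hand side, and on the right-hand side a stereocentre bearing one hydrogen, which joins the aldehyde carbon C6 to the allene end C3.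

Lower means further towards the negative; at 1.0 kcal/mol or less apart, two reaction energies are too close to call; one definition serves both members: right-hand side less left-hand side, taken between the reactant and the product, each at its lowest located minimum; the level B3LYP-D3(BJ)/def2-SVP and the gas phase are common to the four reaction energies; the same structures, optimised at B3LYP-D3(BJ)/def2-SVP, are used for both kinds of energy, and the harmonic frequencies come from that level; free energy is meant at 298.15 K, with each molecule as an ideal gas at 1 atm. The reaction energies in electronic energy are -20.4 kcal/mol (the 4-methoxyphenyl member) and -26.4 kcal/mol (the trimethylsiloxy member), so that the trimethylsiloxy member lies 6.0 kcal/mol lower. The 4-methoxyphenyl member has a reaction energy of -21.4 kcal/mol in free energy, the trimethylsiloxy member one of -25.5 kcal/mol: a difference of 4.1 kcal/mol, and the trimethylsiloxy member lies lower. On paper, the trimethylsiloxy member's reaction forwards and the 4-methoxyphenyl member's backwards add up to an exchange, whose energy is the trimethylsiloxy member's reaction energy less the 4-methoxyphenyl member's. The shifts from electronic energy to free energy are -1.0 kcal/mol (the 4-methoxyphenyl member) and +0.9 kcal/mol (the trimethylsiloxy member): the difference goes from -6.0 kcal/mol to -4.1 kcal/mol, a change of 1.9 kcal/mol. For this class the count runs over 79 pairs, which draw on 54 reactions: the median sizes are 1.2 kcal/mol for the shift of a reaction energy and 0.9 kcal/mol for the change of a difference; in eight pairs out of ten the change stays at 1.5 kcal/mol or less; ranking is possible in electronic energy for 69 pairs: in free energy the ranking comes out the same in 67, opposite in none, too close to call in 2; this pair was itself counted. For one more pair from the class, estimate the difference in free energy by the one in electronic energy; eight times out of ten the two lie within 1.5 kcal/mol; of the 69 ranked pairs the ranking survives in 67; one reaction energy alone shifts by 1.2 kcal/mol in the median, more than the 0.9 kcal/mol of a difference but short of double; what is measured is the change of the kind of energy, not the error of the harmonic treatment. This pair's own difference changes by 1.9 kcal/mol between the two settings, outside the rule's 1.5 kcal/mol; and the trimethylsiloxy member keeps the lower reaction energy from electronic energy to free energy.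

How often such an estimate holds was counted on some computed cases of the class; for further cases it may hold less often.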